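Which groups sit at the reacting atoms in `CCC(=O)c1ccc([C:7]#[N+:5][S-:4])cc1.Br[C:9]#[CH:6]>>CCC(=O)c1ccc(-[c:7]2[n:5][s:4][c:9](Br)[cH:6]2)cc1`?

On the left stands `CCC(=O)c1ccc([C:7]#[N+:5][S-:4])cc1`. Its carbon C7 carries a benzene ring, and the ring position opposite C7 bears a propanoyl group. C7 is joined by a triple bond to N5, which carries a positive formal charge. N5 is joined in turn to S4, which carries a negative formal charge. Beside this molecule stands `[CH:6]#[C:9]Br`, where a triple bond joins C9, bearing bromine, to C6, bearing hydrogen.

As drawn, from left to right, this step is a 1,3-dipolar cycloaddition of a nitrile sulfide to an alkyne.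

What stands on the right? The one product is `CCC(=O)c1ccc(-c2cc(Br)sn2)cc1`. Its benzene ring bears the propanoyl group at one position and, at the opposite position, a five-membered ring of three carbons, one nitrogen and one sulfur. The product carries no formal charge.

Where do the ring atoms come from? C7, N5 and S4 come from the nitrile sulfide, and C9 and C6 come from the alkyne.

Which bonds are new? Two bonds form, C7-C6 and S4-C9.

Which end of the alkyne is bonded to which end of the nitrile sulfide? C6, the end with hydrogen, is bonded to C7, the end with the benzene ring. C9, the end with bromine, is bonded to S4.

Which bonds are gone? No drawn bond breaks. C7-N5 and C6-C9, each drawn triple on the left, are bonds of the new ring on the right.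

Both levels are run on one set of geometries, from B3LYP-D3(BJ)/def2-SVP; all energies are electronic energies in the gas phase; a reaction energy is the difference between the separate, relaxed molecules of the two sides.

From B3LYP/def2-SVP to B3LYP-D3(BJ)/def2-SVP this step's reaction energy goes from -77.1 kcal/mol to -84.6 kcal/mol; the shift is -7.5 kcal/mol.

Within the class, over 396 counted steps, the median shift is -8.8 kcal/mol, with eight of ten between -10.6 kcal/mol and -7.0 kcal/mol; among those counted, this step lies inside that span.

On a further step of the class, take 8.8 kcal/mol off its reaction energy at B3LYP/def2-SVP to estimate the one at B3LYP-D3(BJ)/def2-SVP, allowing 1.8 kcal/mol (how far that span reaches from its median); that margin is on the change of level alone.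

For this step the rule yields -77.1 kcal/mol less 8.8 kcal/mol, that is -85.9 kcal/mol, against -84.6 kcal/mol at B3LYP-D3(BJ)/def2-SVP; the difference, 1.3 kcal/mol, is inside the margin.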